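Exam question: for `C1O[C:4]1=[O:8].C[CH2:9][CH2:5][NH2:3]>>C[CH2:9][C:4]1([OH:8])CO1.[NH:3]=[CH2:5]`, where C4-C9 and O8-H3 have to be made and C5-C9 and N3-H3 have to be broken, what barrier does the step have, where does it stand among the steps of its class, and what is to be allowed for on a next step of that class?

A class here gathers steps in which the same bonds change; in this step a carbon-carbon bond forms, a hydrogen-oxygen bond forms, a carbon-carbon bond breaks, a hydrogen-nitrogen bond breaks, a carbon-nitrogen single bond becomes a double bond and a carbon-oxygen double bond becomes a single bond; its fellow members are steps that start from two molecules, from a public data set, recomputed here. In the steps of one class the same bonds change and the same ones share an atom; the members have at most 10 non-hydrogen atoms.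

One reactant, `[O:8]=[C:4]1CO1`, is a cyclic ester: a ring of C4, a methylene carbon and a ring oxygen, with O8 as the carbonyl oxygen on C4. The other, `C[CH2:9][CH2:5][NH2:3]`, is propylamine, an open chain in which a methyl group stands on C9, C9 is joined to C5, and C5 is joined to N3. N3 bears H3 and one further hydrogen, while C5 and C9 each bear two hydrogens. At the saddle point the reacting atoms form a ring of six atoms: C4, O8, H3, N3, C5 and C9. C5-N3 rises to a double bond and C4-O8 drops to a single bond. In `C[CH2:9][C:4]1([OH:8])CO1`, C4 now bears an ethyl group through C9 and a hydroxyl group through O8. The other product, `[CH2:5]=[NH:3]`, is methanimine, with two hydrogens on C5 and one on N3.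

Electronic energies in the gas phase, barriers from the separated molecules; both levels on geometries from B3LYP-D3(BJ)/def2-SVP. This step's barrier is 61.5 kcal/mol at B3LYP-D3(BJ)/def2-SVP and 70.0 kcal/mol at ωB97M-V/def2-TZVP: it moves by +8.5 kcal/mol. The 98 steps of its class computed alike show +10.1 kcal/mol in the median for that change, eight of ten between +8.2 kcal/mol and +12.1 kcal/mol: this step lies inside that span. What carries over to a next step computed alike is the barrier at B3LYP-D3(BJ)/def2-SVP plus the class's median, with an allowance of 2.0 kcal/mol, as an estimate of the barrier at ωB97M-V/def2-TZVP: it held in eight of ten or more of these steps. Left as it stands, this step's 61.5 kcal/mol at B3LYP-D3(BJ)/def2-SVP lies 8.5 kcal/mol from its barrier at ωB97M-V/def2-TZVP; the class's median added gives a sum of 71.6 kcal/mol, 1.6 kcal/mol away: within the allowance. This step is one of the 98 steps counted.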